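Two trifluoromethyl groups sit on the reacting atoms of the step `FC(F)(F)[C@@H:6]([CH:9]=[CH2:3])[O:5][C:7](C(F)(F)F)=[NH:1]>>FC(F)(F)/[CH:6]=[CH:9]/[CH2:3][NH:1][C:7](C(F)(F)F)=[O:5]`. The step drawn here, read from left to right, is a [3,3]-sigmatropic rearrangement of an allylic imidate to an amide (the Overman type). In the reactant, one of these groups stands on C6 and the other on C7. C6 is a stereocentre: it carries a hydrogen, the trifluoromethyl group, the oxygen O5 and a vinyl group made up of C9 and C3. Within that vinyl group, C9 bears one hydrogen and C3 is a methylene end. O5 links C6 to C7. Besides O5 and its trifluoromethyl group, C7 bears N1 through a double bond, and N1 carries one hydrogen. The reacting chain therefore runs N1, C7, O5, C6, C9, C3, and its two ends, N1 and C3, share no bond in the reactant.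

Across the step, N1-C3 forms and joins the two ends of that chain, and O5-C6 breaks. C7-O5 rises to a double bond and N1-C7 drops to a single bond. On the other side of the chain, C6-C9 rises to a double bond and C9-C3 drops to a single bond. No hydrogen changes its atom, and each trifluoromethyl group stays on its carbon. At the saddle point, the reacting atoms form a ring of six atoms in a chair shape.

The amide carries a new bond from N1 to the methylene carbon C3, and C7 now bears O5 as a carbonyl oxygen. The stereocentre is gone: C6 now bears its hydrogen and trifluoromethyl group at one end of a double bond drawn trans. Both barriers are electronic energies in the gas phase, counted from the reactant at its lowest located minimum, on geometries from B3LYP-D3(BJ)/def2-SVP. At B3LYP-D3(BJ)/def2-SVP this step's barrier is 33.5 kcal/mol, at B3LYP-D3(BJ)/def2-TZVP 32.6 kcal/mol: a move by -0.9 kcal/mol. For that change the class's median is -1.3 kcal/mol over 85 steps computed alike; eight of ten lie between -2.3 kcal/mol and -0.1 kcal/mol; this step lies inside that span. The barrier at B3LYP-D3(BJ)/def2-SVP with the class's median added came within 1.2 kcal/mol of the barrier at B3LYP-D3(BJ)/def2-TZVP in eight of ten or more of these steps: allow for as much on a next step of the class. Held against this step: the sum, 32.2 kcal/mol, lies 0.4 kcal/mol from the barrier at B3LYP-D3(BJ)/def2-TZVP, 32.6 kcal/mol: inside the allowance.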